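In `C[C:2](/[CH:1]=[C:4](/c1ccccc1)[CH:7]=[CH2:6])=[C:5]=O>>C[C:2]1=[CH:1][C:4](c2ccccc2)=[CH:7][CH2:6][C:5]1=O` the ketene carbon C5 is bonded to oxygen and to C2, and C2 carries a methyl group. C1 bears a hydrogen and links C2 to C4. The phenyl group stands on C4, next to C7, and C7 is double-bonded to the methylene end C6. As drawn, from left to right, this step is a six-electron ring closure of a dienylketene to a cyclohexa-2,4-dienone. C5-C6 forms. C2-C1 rises to a double bond, and C4-C7 rises to a double bond. C5-C2, C1-C4 and C7-C6 each drop to a single bond. How high is the barrier to this closure, and in which kind of energy? How far does the number move with the method used for the energy, and how far with the medium?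

As for the energies, barriers are counted from the minimum at the reactant end of the path; unless something else is named they are given in electronic energy, in the gas phase, at ωB97M-V/def2-TZVP//B3LYP-D3(BJ)/def2-SVP. The calculation finds a 9.9 kcal/mol barrier in electronic energy above the minimum at the reactant end of the path at ωB97M-V/def2-TZVP//B3LYP-D3(BJ)/def2-SVP in the gas phase. With zero-point energy, the saddle point stands at a 9.5 kcal/mol barrier in electronic energy with zero-point energy above the minimum at the reactant end of the path at ωB97M-V/def2-TZVP//B3LYP-D3(BJ)/def2-SVP in the gas phase. Enthalpy comes next, with an 8.9 kcal/mol barrier in enthalpy above the minimum at the reactant end of the path at ωB97M-V/def2-TZVP//B3LYP-D3(BJ)/def2-SVP in the gas phase. The free energy of activation is the free-energy difference between the saddle point and the reactant minimum, the quantity that enters the rate constant of the step. Here the saddle point shows a 10.5 kcal/mol barrier in free energy (harmonic, 1 atm) above the minimum at the reactant end of the path at ωB97M-V/def2-TZVP//B3LYP-D3(BJ)/def2-SVP in the gas phase. The treatment of the low modes enters with a 10.3 kcal/mol barrier in free energy (low modes after Grimme, 1 atm) above the minimum at the reactant end of the path at ωB97M-V/def2-TZVP//B3LYP-D3(BJ)/def2-SVP in the gas phase. The standard state is the remaining term, and it appears in a 10.5 kcal/mol barrier in free energy (harmonic, 1 M) above the minimum at the reactant end of the path at ωB97M-V/def2-TZVP//B3LYP-D3(BJ)/def2-SVP in the gas phase and in a 10.3 kcal/mol barrier in free energy (low modes after Grimme, 1 M) above the minimum at the reactant end of the path at ωB97M-V/def2-TZVP//B3LYP-D3(BJ)/def2-SVP in the gas phase.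

The geometries can stay while the method for the energy is exchanged. With the saddle point and the minima on both sides kept as optimised at B3LYP-D3(BJ)/def2-SVP, the barrier in electronic energy above the minimum at the reactant end of the path in the gas phase comes to 6.2 kcal/mol at B3LYP-D3(BJ)/def2-SVP, 6.5 kcal/mol at B3LYP/6-31G(d), 7.2 kcal/mol at B3LYP-D3(BJ)/def2-TZVP, 9.1 kcal/mol at ωB97X-D/def2-SVP and 9.9 kcal/mol at ωB97M-V/def2-TZVP. Three comparisons start from the method of the geometries. Going from B3LYP-D3(BJ)/def2-SVP to B3LYP/6-31G(d)//B3LYP-D3(BJ)/def2-SVP, in electronic energy in the gas phase, moves the barrier, counted from the minimum at the reactant end of the path, by 0.3 kcal/mol, which counts as about the same. Next, going from B3LYP-D3(BJ)/def2-SVP to B3LYP-D3(BJ)/def2-TZVP//B3LYP-D3(BJ)/def2-SVP, in electronic energy in the gas phase, moves the barrier, counted from the minimum at the reactant end of the path, by 1.0 kcal/mol, which counts as about the same. Then, going from B3LYP-D3(BJ)/def2-SVP to ωB97X-D/def2-SVP//B3LYP-D3(BJ)/def2-SVP, in electronic energy in the gas phase, raises the barrier, counted from the minimum at the reactant end of the path, by 2.9 kcal/mol.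

The medium is the remaining variable, with two continuum models for each of two solvents. Going from the gas phase to a conductor-like polarizable continuum model of acetonitrile at B3LYP-D3(BJ)/def2-SVP, in electronic energy, moves the barrier, counted from the minimum at the reactant end of the path, by 0.4 kcal/mol, which counts as about the same. With the second model, going from the gas phase to the SMD (solvation model based on density) continuum model of acetonitrile at B3LYP-D3(BJ)/def2-SVP, in electronic energy, moves the barrier, counted from the minimum at the reactant end of the path, by 0.6 kcal/mol, which counts as about the same. For the other solvent, going from the gas phase to a conductor-like polarizable continuum model of toluene at B3LYP-D3(BJ)/def2-SVP, in electronic energy, moves the barrier, counted from the minimum at the reactant end of the path, by 0.2 kcal/mol, which counts as about the same. With its second model, going from the gas phase to the SMD (solvation model based on density) continuum model of toluene at B3LYP-D3(BJ)/def2-SVP, in electronic energy, moves the barrier, counted from the minimum at the reactant end of the path, by 0.4 kcal/mol, which counts as about the same.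

Where does the step lead? The ring closure shows a reaction energy of -33.4 kcal/mol in electronic energy between the minima at the two ends of the path at B3LYP-D3(BJ)/def2-SVP in the gas phase. The step has a reaction energy of -33.8 kcal/mol in electronic energy between the minima at the two ends of the path at ωB97M-V/def2-TZVP//B3LYP-D3(BJ)/def2-SVP in the gas phase.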